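The reaction as drawn is `COC(=O)[N-:4][N+:7](C)=[CH2:9].CN(C)[CH:8]=[CH2:5]>>COC(=O)[N:4]1[N:7](C)[CH2:9][C@H:8](N(C)C)[CH2:5]1`. The step drawn here, read from left to right, is a 1,3-dipolar cycloaddition of an azomethine imine to an alkene. In the azomethine imine, N4 carries a methoxycarbonyl group and the formal negative charge. Next to it, N7 carries a methyl group and the formal positive charge, and it is double-bonded to C9, a methylene end. In the alkene, C8 carries a dimethylamino group and one hydrogen, while C5 is a methylene end with no substituent. Two new bonds join the ends of the two molecules: C9-C8 forms between the methylene end of the azomethine imine and the substituted alkene carbon, and N4-C5 forms between the nitrogen with the methoxycarbonyl group and the methylene end of the alkene. In the same step, C9-N7 drops to a single bond and C8-C5 drops to a single bond. The product has no formal charges. It is a five-membered ring of N4, N7, C9, C8 and C5, and C8 is a stereocentre bearing the dimethylamino group. The transition state of this step has the exo shape, with dimethylamino as the reference group. Every barrier is taken from the separated molecules; a solvent model enters by single points alone, on the geometries optimised in the gas phase; all barriers rest on electronic energies from B3LYP-D3(BJ)/def2-SVP. For this step the calculation gives a barrier of 13.1 kcal/mol in a conductor-like polarizable continuum model of acetonitrile and of 12.6 kcal/mol in the SMD (solvation model based on density) continuum model of acetonitrile: the change of model shifts the barrier by -0.5 kcal/mol. Taking the 247 counted steps of the class together, this change of model moves the barrier by -0.7 kcal/mol in the median; -1.2 kcal/mol to -0.4 kcal/mol covers eight of ten steps; this step belongs to those counted and lies within that span. Should a further step of the class come up, take 0.7 kcal/mol off the value in the conductor-like model of acetonitrile, and the result estimates that step's barrier in the SMD model of acetonitrile, in most cases within 0.5 kcal/mol, the farthest that the span runs from its median; the margin is as wide as the shift scatters in the class and says nothing of a model's accuracy; more than half of the median shift is margin here (0.5 kcal/mol of 0.7 kcal/mol): the direction carries to a further step, the size much less so. Carried out on this step, the rule gives 13.1 kcal/mol less 0.7 kcal/mol, that is 12.4 kcal/mol; in the SMD model of acetonitrile the calculation finds 12.6 kcal/mol; the gap, 0.2 kcal/mol, lies inside the margin; without the 0.7 kcal/mol of the rule the gap is 0.5 kcal/mol.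

How often such an estimate holds was counted on some computed cases of the class; for further cases it may hold less often.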